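The bonds to be made and broken are read from the two sides of this drawing: `C=C[C:1]#[N+:4][O-:2].COC(=O)[C:9]1=[CH:8]C(=O)C=CC1=O>>C=C[C:1]1=[N:4][O:2][C@:9]2(C(=O)OC)C(=O)C=CC(=O)[C@H:8]12`. As drawn, from left to right, this step is a 1,3-dipolar cycloaddition of a nitrile oxide to an alkene.

C1-C8 and O2-C9 are the two new bonds. No pair of atoms bonded on the left stands unbonded on the right, and the change at the two old multiple bonds is one of bond order: C1-N4 drops from a triple to a double bond, and C8-C9 drops to a single bond.

On the left, `C=C[C:1]#[N+:4][O-:2]` is the nitrile oxide, with a vinyl group on C1, the formal positive charge on N4 and the formal negative charge on O2. Its partner, `COC(=O)[C:9]1=[CH:8]C(=O)C=CC1=O`, is a benzoquinone: a six-membered ring with two ketone carbonyl groups and a methyl ester on C9, while C8 carries a hydrogen. Each of C8 and C9 has a ring carbonyl carbon as a neighbour.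

On the right, `C=C[C:1]1=[N:4][O:2][C@:9]2(C(=O)OC)C(=O)C=CC(=O)[C@H:8]12` carries no formal charges. A new five-membered ring, an isoxazoline made up of C1, N4, O2, C9 and C8, is fused to the six-membered ring, and the two rings share C8 and C9. The orientation as drawn places O2 on the ester-bearing carbon C9 and C1 on C8, the carbon with the hydrogen. Both C8 and C9 are stereocentres in the drawing of the product.

The geometries come from B3LYP-D3(BJ)/def2-SVP and stay the same at both levels; a reaction energy is the difference between the separate, relaxed molecules of the two sides; the energies are electronic, in the gas phase. At B3LYP-D3(BJ)/def2-SVP this step's reaction energy is -37.1 kcal/mol; at B3LYP-D3(BJ)/def2-TZVP it is -32.0 kcal/mol: a shift of +5.1 kcal/mol. Within the class, over 1,539 counted steps, the shift has its median at +4.4 kcal/mol; +3.3 kcal/mol to +5.6 kcal/mol holds eight of ten; this step, one of those counted, lies inside that span. For a further step of this class, the estimate of the reaction energy at B3LYP-D3(BJ)/def2-TZVP is the value at B3LYP-D3(BJ)/def2-SVP plus 4.4 kcal/mol, usually to within 1.2 kcal/mol, that span's farthest reach from its median; the margin tells how well the one level can stand in for the other in this class, not how accurate either is. Applied to this step, the rule turns -37.1 kcal/mol into -32.7 kcal/mol (plus 4.4 kcal/mol); at B3LYP-D3(BJ)/def2-TZVP the calculation gives -32.0 kcal/mol; the difference, 0.7 kcal/mol, is inside the margin.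

How often such an estimate holds was counted on some computed cases of the class; for further cases it may hold less often.

This step's reaction energy is better taken from ωB97M-V/def2-TZVP, which on the same geometries gives -44.8 kcal/mol.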